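Student: How far along its path does the saddle point of this step lie, and does that go with the other steps of its kind?

Tutor: Start at the reactant end of the path, where no bond has begun to change, with the reaction as drawn: `Cl[C:1]([CH:9]=[C:8]=[O:10])=[O:2].C[Si](C)(C)[C:3]#[CH:6]>>C[Si](C)(C)[c:3]1[o:2][c:1](Cl)[cH:9][c:8](=[O:10])[cH:6]1`.

As drawn, from left to right, this step is a [4+2] cycloaddition of an alpha-oxoketene with an alkyne to a 4H-pyran-4-one.

Take the left-hand molecule atom by atom. It is a ketene: C8 is doubly bonded to C9 on one side and to O10 on the other. C9 carries one hydrogen and an acid chloride group. In that group C1 holds the chlorine and is doubly bonded to O2. Read along the chain from the carbonyl oxygen and you meet four atoms in a row: O2, C1, C9 and C8. Those are the four atoms that go into the ring from this partner.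

The other molecule is an alkyne, trimethylsilylacetylene. Its triple bond joins C3 and C6. C3 carries the trimethylsilyl group and C6 carries a hydrogen. These two carbons supply the remaining ring atoms.

Now join the ends of the two units. O2 bonds to C3 and C8 bonds to C6, so two bonds form: O2-C3 and C8-C6. The first of these joins the carbonyl oxygen to the silyl-bearing carbon of the alkyne. The second joins the ketene carbon that holds O10 to the alkyne carbon that bears hydrogen. No bond breaks as drawn; the multiple bonds shift within the atoms already in place. O2-C1 drops to a single bond, and C9-C8 drops to a single bond. C1-C9 rises to a double bond. C3-C6 goes from triple to double. O10 is drawn doubly bonded to C8 on both sides of the arrow.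

Walk round the product to see what each atom ends up bearing. It is a six-membered ring with one ring oxygen, O2. On one side of O2 stands C3 with the trimethylsilyl group, and on the other stands C1 with the chlorine. C6 and C9 each keep their hydrogen. Between those two sits C8, the ring carbonyl carbon with O10. Every substituent stays on the atom that held it in the reactants.

That is the whole change from end to end. What remains is how far the two forming bonds have come at the saddle point, and where that places this step among its like.

Energies are electronic, at B3LYP-D3(BJ)/def2-SVP in the gas phase, counted from the complex of the two partners; how far a bond has come means the share made of its change in Wiberg bond order between the path's two ends.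

The barrier comes to 18.1 kcal/mol, the reaction energy to -38.2 kcal/mol.

At the saddle point O2-C3 measures 2.46 Å (bond order 0.09) and C8-C6 measures 1.88 Å (bond order 0.48).

At the saddle point the two forming bonds have come 27% of their way on the mean; its class, 286 steps computed alike, has a median of 24%, with eight of ten from 15% to 27%: this step lies at the upper edge of that span, within a point of its end.

Of these steps the half with a reaction energy of -58.4 kcal/mol or under has its saddle points at a median of 23%, the other half at 25%: in this class the bonds have come less far at the saddle points of the more downhill steps; this step is of the less downhill half.

Three classes, computed alike and ordered by their median reaction energies, each with that median and, behind it, the median of how far the bonds have come at its saddle points: this step's class, 286 steps: -58.4 kcal/mol, 24%; a six-electron ring closure of a dienylketene to a cyclohexa-2,4-dienone, 138 steps: -29.2 kcal/mol, 27%; a four-centre beta-elimination of a 2-substituted ethylsilane, 89 steps: -6.9 kcal/mol, 54%.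

Of every 100 steps of this step's class 0 have the bond in O2-C3's place further along at the saddle point, 66 the one in C8-C6's place, and in 34 the two are level or no call can be made; in this step C8-C6 is the further along.

Eight of ten or more of the steps of this step's class keep within 9 points of its median; allow for as much on a next step of the class; less far the more downhill that next step is.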